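Shown `s1c(NC(=O)c2ccc(-[c:10]3[n:4][n:6][c:8]([n:11][n:9]3)C)cc2)nc(-c2cccc(c2)O)c1.[CH:3]1[C@@H]2CC[C@H]([CH:1]=1)C2>>N(C(=O)c1ccc([C@@:10]23[N:4]=[N:6][C@:8]([C@@H:3]4[C@H:1]3[C@H]3CC[C@@H]4C3)([N:11]=[N:9]2)C)cc1)c1scc(n1)-c1cc(ccc1)O`, the forecaster thought of the tetrazine ring of the substrate as a diene acting through C8 and C10, with C1 and C3 of the norbornene as the electron-rich partner. The forecaster saw the structures, the changing bonds, the method and the questions, but no number. In kind, the step is a cycloaddition of an alkene to a tetrazine, as far as the bicycle that still holds nitrogen.

As drawn, the ring of the substrate has six atoms: C8 with its methyl group, N11, N9, C10 with its aryl group, N4 and N6. C1 and C3 are the two alkene carbons of the norbornene, and C1-C3 is a double bond in the reactant and a single bond in the product. Two bonds form, C10-C1 and C8-C3. In the product N11-N9 and N4-N6 are drawn as double bonds.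

The forecaster expected a low-lying acceptor orbital on the tetrazine to favour an early transition state. It reasoned that both forming bonds should therefore remain long. The two ends of the diene were expected to differ. The forecaster argued that the aryl group on C10 would resist early pyramidalization in order to stay conjugated with the ring. It also thought that this aryl group could stabilize charge and spin left on C10. C8-C3 was thought to run slightly ahead of C10-C1. The forecaster reasoned that the symmetric alkene would offer no strong polarization, and it expected the difference to be small. On the height of the step, the forecaster assumed that binding between the partners in the gas phase would raise the apparent barrier. It judged that the aryl group would lower the barrier slightly, and it expected the methyl group to raise it slightly. The forecaster concluded with one figure for the barrier and one length for each forming bond.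

OrbMol v2 (a neural network potential) yielded both geometries and energies. The potential stands in for ωB97M-V/def2-TZVPD. A small network trained on like steps at the potential's target DFT level corrected both geometries and energies. In what follows, the zero is the complex of both partners, with gas-phase electronic energy.

The energetics come first. This step carries an energy of reaction of -22.3 kcal/mol from the first minimum to the last. For its height, the calculation returns a barrier that comes to 14.8 kcal/mol. The blind forecast of 13.0 kcal/mol for the barrier came out 1.8 kcal/mol too low. Only one starting arrangement and conformer of the partners was followed.

The structures come next. Here the charges and the Wiberg bond orders come from GFN2-xTB. Between the partners, the substrate has taken up electron density at the saddle point, and the norbornene has given up electron density at the saddle point. The alkene unit shows a C1-C3 bond order of 1.52 at the saddle point. Around C10 the ring carries an N9-C10 bond order of 1.26 and a C10-N4 bond order of 1.22. Around C8 the corresponding figures are a C8-N11 bond order of 1.25 and a C8-N6 bond order of 1.22. The two links between nitrogen atoms show an N11-N9 bond order of 1.51 and an N4-N6 bond order of 1.56. The two new contacts have a C10-C1 bond order of 0.26 and a C8-C3 bond order of 0.30.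

For comparison, the product has a C10-C1 distance of 1.56 Å at the product end of the path and C8-C3 at 1.55 Å at the product end of the path.

Now the distances at the saddle point, taking C10 as the place to begin. The computed structure has C10-C1 measuring 2.20 Å at the transition state. The forecast of 2.29 Å for C10-C1 ended up 0.09 Å too long. At the methyl-bearing carbon, the same structure has C8-C3 measuring 2.15 Å in the transition structure. The forecast of 2.22 Å for C8-C3 ended up 0.07 Å too long.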